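`CC[C@@:5]1([Cl:2])[N:7]=[N:1]1`

A chlorine atom, Cl2, and an ethyl group sit on C5, the one carbon of the three-membered ring in the reaction `CC[C@@:5]1([Cl:2])[N:7]=[N:1]1>>CC[C:5][Cl:2].[N:7]#[N:1]`. As drawn, from left to right, this step is a loss of dinitrogen from a diazirine to a carbene. The reactant, `CC[C:5]1([Cl:2])[N:7]=[N:1]1`, has three ring atoms: C5, N7 and N1. C5 is bonded to each of the two nitrogens, and these two nitrogens are joined to each other by a double bond. Neither nitrogen bears a substituent or a hydrogen. C5 has four neighbours as drawn: N7, N1, Cl2 and the methylene carbon of the ethyl group, whose other end is a methyl group. No hydrogen stands on C5, and the chlorine is the one atom outside the ring that is neither carbon nor hydrogen. No atom in the drawing carries a formal charge. The ethyl group holds none of the bonds that change in this step. C5-N7 breaks and C5-N1 breaks; these are the two ring bonds at C5. As drawn, no atom gains a new neighbour. The equation gives the two ends of the change, and the sequence in which the two ring bonds break cannot be read from it. The products are two separate molecules, and the ring is absent from both. One is dinitrogen, `[N:7]#[N:1]`, in which N7-N1 rises to a triple bond. The other is `CC[C:5][Cl:2]`, in which C5 is a carbene carbon with two neighbours, Cl2 and the methylene carbon. Counted from the reactant at its lowest located minimum; in this class one molecule passes through the saddle point; all at B3LYP-D3(BJ)/def2-SVP in the gas phase, the geometries and harmonic frequencies too. Vibrations keep half a quantum each even at absolute zero: the zero-point energy; its change on the way to the saddle point goes into the barrier. The barrier goes from 34.2 kcal/mol in electronic energy to 31.9 kcal/mol with zero-point energy: by -2.3 kcal/mol. 53 reactions counted for the class: a median correction of -2.0 kcal/mol, four in five between -2.4 kcal/mol and -1.7 kcal/mol. A margin of 0.4 kcal/mol around the electronic barrier less 2.0 kcal/mol took in at least four in five of these reactions: keep it for a further reaction. What the median correction gives here, 32.2 kcal/mol, misses the computed 31.9 kcal/mol by 0.3 kcal/mol: inside the margin.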